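`CC[C:1](CC)=[C:3]=O.[CH:2]#[CH:6]>>CC[C:1]1(CC)[C:3](=O)[CH:2]=[CH:6]1`

`COC[C:1](COC)=[C:3]=O.[CH:2]#[CH:6]>>COC[C:1]1(COC)[C:3](=O)[CH:2]=[CH:6]1`

Taken from left to right as drawn, the one reaction is a [2+2] cycloaddition of a ketene with an alkyne to a cyclobutenone and so is the other.

The single change between the two structures is the group on C1: the ethyl member carries two ethyl groups on that atom, the methoxymethyl member two methoxymethyl groups. On the left-hand side of each reaction stand two separate molecules: a ketene, whose C1 is doubly bonded to C3, and ethyne, whose two carbons are C2 and C6. The right-hand side of each is one molecule, a cyclobutenone with a four-membered ring. That side has two bonds that the left-hand side has not: C1-C6 forms and C3-C2 forms. No bond between the labelled atoms is gone. C1-C3 drops to a single bond, and C2-C6, a triple bond on the left-hand side, is a double bond on the right-hand side. The varied group sits directly on an atom whose bonds change: on the ketene carbon C1 at the left, on the ring carbon C1 between C3 and C6 at the right. In both groups a methylene carbon is the atom bonded to C1. The next atom out is a methyl carbon in the ethyl member and an ether oxygen, two bonds from C1, in the methoxymethyl member, and this oxygen carries a methyl group.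

One definition serves both members: right-hand side less left-hand side, taken between the separate, relaxed molecules of the two sides; the four reaction energies are electronic energies, computed at B3LYP-D3(BJ)/def2-SVP; two reaction energies within 1.0 kcal/mol of each other are too close to call; otherwise the more negative one is named as the lower; in the solvent model no structure is relaxed again: reactants and products stand as optimised in the gas phase.

Taken in the gas phase, the reaction energy is -46.1 kcal/mol in the ethyl member's case and -44.3 kcal/mol in the methoxymethyl member's; the two differ by 1.8 kcal/mol, with the ethyl member the lower.

The reaction energies in a conductor-like polarizable continuum model of toluene are -45.6 kcal/mol (the ethyl member) and -43.7 kcal/mol (the methoxymethyl member): the ethyl member is lower in reaction energy by 1.9 kcal/mol.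

On paper, the methoxymethyl member's reaction forwards and the ethyl member's backwards add up to an exchange, whose energy is the methoxymethyl member's reaction energy less the ethyl member's.

Between the gas phase and the conductor-like model of toluene the shifts in reaction energy are +0.5 kcal/mol for the ethyl member, +0.6 kcal/mol for the methoxymethyl member; that takes the difference from +1.8 kcal/mol to +1.9 kcal/mol: a change of 0.1 kcal/mol.

For 63 pairs from 55 reactions of the class, a pair's difference changes by a median of 0.3 kcal/mol, against 0.5 kcal/mol for a reaction energy alone, both as sizes; in eight pairs out of ten the change is 0.9 kcal/mol or less; ranking is possible in the gas phase for 57 pairs: in the conductor-like model of toluene the ranking comes out the same in 54, opposite in none, too close to call in 3; this pair was itself counted.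

For a pair of the class that was not counted, the difference in the gas phase serves as the estimate in the conductor-like model of toluene, to within 0.9 kcal/mol eight times out of ten; in 54 of the 57 ranked pairs the lower member stays the same; single reaction energies are shifted more, but less than twice as much: 0.5 kcal/mol against 0.3 kcal/mol in the median; the 0.9 kcal/mol reflects how the differences scatter, not how accurate the continuum model is.

For this pair the rule is off by 0.1 kcal/mol, a miss within the 0.9 kcal/mol that covers eight pairs in ten; the ranking is the same both times: the ethyl member lies lower in the gas phase and in the conductor-like model of toluene.

How often such an estimate holds was counted on some computed cases of the class; for further cases it may hold less often.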